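The trifluoromethyl member: `FC(F)(F)/[CH:3]=[CH:4]/[CH:1]=[CH2:2].O=C[CH:7]=[CH2:5]>>O=C[C@H:7]1[CH2:2][CH:1]=[CH:4][C@@H:3](C(F)(F)F)[CH2:5]1`

The 2-furyl member: `c1coc(/[CH:3]=[CH:4]/[CH:1]=[CH2:2])c1.O=C[CH:7]=[CH2:5]>>O=C[C@H:7]1[CH2:2][CH:1]=[CH:4][C@@H:3](c2ccco2)[CH2:5]1`

The pair shown is made of two reactions of a single class: from left to right as drawn, a Diels-Alder reaction each time.

The two reactions differ at one place, the group on C3: a trifluoromethyl group in the trifluoromethyl member, a 2-furyl group in the 2-furyl member. On the left-hand side of each stand two molecules. One is an open chain of four carbons, C2, C1, C4 and C3, with double bonds C2-C1 and C4-C3 and the varied group on its end carbon C3; C2 is a methylene end. The other is an aldehyde with its formyl group on C7 and a double bond C7-C5. On the right-hand side of each stands one molecule, with a six-membered carbon ring of C7, C2, C1, C4, C3 and C5. Two new bonds close this ring, C2-C7 and C3-C5. C1-C4 rises to a double bond, while C2-C1, C4-C3 and C7-C5 each drops to a single bond. The varied group sits directly on an atom whose bonds change, on both sides: on the left-hand side on the chain end C3, on the right-hand side on the ring carbon C3, joined to C4 and C5. It is bound through one carbon in each member: the carbon bearing the three fluorines, or the furan ring carbon next to the ring oxygen.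

One definition serves both members: right-hand side less left-hand side, taken between the separate, relaxed molecules of the two sides; reactants and products keep the structures optimised at B3LYP-D3(BJ)/def2-SVP, where their harmonic frequencies are computed as well; which member has the lower, that is the more negative, reaction energy is said only for differences above 1.0 kcal/mol; the reaction energies compared come from the single level B3LYP-D3(BJ)/def2-SVP, for the gas phase; each free energy is that of ideal gases at 1 atm and 298.15 K; both reactions join two molecules into one; the entropy lost with the free motion of two molecules enters only the free energy, with a plus sign.

For the reaction energy in electronic energy the calculation returns -46.0 kcal/mol for the trifluoromethyl member and -38.2 kcal/mol for the 2-furyl member; the trifluoromethyl member's reaction energy is the lower of the two, by 7.8 kcal/mol.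

The trifluoromethyl member has a reaction energy of -26.9 kcal/mol in free energy, the 2-furyl member one of -19.3 kcal/mol: a difference of 7.6 kcal/mol, and the trifluoromethyl member lies lower.

Run the 2-furyl member's reaction forwards and the trifluoromethyl member's backwards, on paper: the energy of that exchange is the 2-furyl member's reaction energy less the trifluoromethyl member's.

On going from electronic energy to free energy the reaction energy of the trifluoromethyl member shifts by +19.1 kcal/mol, the one of the 2-furyl member by +18.9 kcal/mol: the difference goes from +7.8 kcal/mol to +7.6 kcal/mol, a change of 0.2 kcal/mol.

For 3,577 pairs from 3,821 reactions of the class, by size, reaction energies shift by 18.9 kcal/mol in the median and differences change by 0.4 kcal/mol; eight in ten differences change by no more than 0.8 kcal/mol; of 2,301 pairs with a lower member in electronic energy, that member is still the lower in free energy in 2,071, the other one in none, and the call is too close in 230; this pair was itself counted.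

In the case of one more pair from this class, take the difference as it stands in electronic energy and use that value in free energy: eight pairs out of ten stay within 0.8 kcal/mol; in 2,071 of the 2,301 ranked pairs the lower member stays the same; the 0.4 kcal/mol of a difference compares with 18.9 kcal/mol for a reaction energy on its own: at least double; the accuracy of the harmonic treatment is not what these counts test.

This pair: a change of 0.2 kcal/mol in the difference, within the 0.8 kcal/mol that covers eight pairs in ten; the trifluoromethyl member stays the lower member, in electronic energy and in free energy.

How often such an estimate holds was counted on some computed cases of the class; for further cases it may hold less often.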